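`[Pd+:3]([c:2]1nc(nc(N2CCN(CC2)C)c1OCC)NC)(<-[P:4](c1ccccc1)(c1ccccc1)c1ccccc1)<-[OH:5][B-:6](O)(O)[c:1]1ccc(cc1)F`

The fluorophenyl ring sits on boron B6 through C1, and the pyrimidinyl ring sits on palladium Pd3 through C2. The step runs as follows: `[Pd+:3]([c:2]1nc(nc(N2CCN(CC2)C)c1OCC)NC)(<-[P:4](c1ccccc1)(c1ccccc1)c1ccccc1)<-[OH:5][B-:6](O)(O)[c:1]1ccc(cc1)F>>[Pd:3](<-[OH:5][B:6](O)O)([c:2]1c(OCC)c(N2CCN(CC2)C)nc(n1)NC)([c:1]1ccc(F)cc1)<-[P:4](c1ccccc1)(c1ccccc1)c1ccccc1`. The step is the transmetalation of an aryl boronate to palladium. C1 leaves B6 for Pd3, and the phosphine is triphenylphosphine, bound through P4. OrbMol v2 (a neural network potential) produced the energies and structures. Boron B6 holds C1 and three oxygens, and O5 among them also sits on Pd3, which carries C2 and P4 as well. This is one step of the cycle, from a complex treated as already formed.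

The forecaster read Pd3 as a cationic square-plane whose four-coordinate, electron-rich boron had already loosened and polarised its bond to the ipso carbon, with much of the organisation paid for at the start. It pictured the transfer as a short slide within the four-membered ring of Pd3, O5, B6 and C1, with O5 staying on the metal. The electron-rich pyrimidine with its amino and ethoxy donors seemed to temper the electrophilic metal, and the phosphine opposite the incoming carbon seemed to oppose the new bond, yet the charge separation within the ion pair was taken to drive the transfer and to leave the barrier modest. At the saddle point it placed C1 bridging the two centres, with the forming bond already near its final value and the breaking bond stretched, an early-to-central transfer. The product it saw as a neutral diaryl palladium holding boric acid weakly through O5, opposite the strong donor C2. That poor dative link was outweighed, it reasoned, by a real metal-carbon bond, neutralised charges and a planar boron stabilised by its oxygens, and the step was judged clearly downhill.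

C1 already touches Pd3 at the start, though the drawing shows no bond between the two. Around Pd3, C1 faces P4 and O5 faces C2 in the transition structure. Two distances in the four-membered ring follow the carbon in transit. Pd3-C1 moves from 2.40 Å in the first minimum to 2.17 Å in the transition state and to 2.05 Å in the second minimum. C1-B6 goes from 1.65 Å in the first minimum to 1.95 Å at the saddle point. The guess of 2.20 Å for the forming bond at the saddle point turned out 0.03 Å too long, and the guess for the breaking bond at the transition state, 1.90 Å, came out 0.05 Å too short. The potential was trained to match ωB97M-V in def2-TZVPD. The sum of the three oxygen-boron-oxygen angles at B6 is 328° in the first minimum, 340° at the transition state and 360° in the second minimum. In the first minimum the angle Pd3-C1-B6 is 88°, at the transition state 76°. The angle C2-Pd3-O5 is 176° in the first minimum, 167° in the transition structure and 178° in the second minimum. The two remaining contacts at the metal read as follows: at the transition state Pd3-C2 reads 1.97 Å; it is 1.97 Å in the first minimum and 1.96 Å in the second minimum, and at the transition state Pd3-P4 measures 2.30 Å; it is 2.26 Å in the first minimum and 2.35 Å in the second minimum.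

The measure is gas-phase electronic energy, from the starting minimum. The step has a barrier of 8.3 kcal/mol. A single starting conformer underlies the barrier. The guess for the barrier, 10.0 kcal/mol, proved 1.7 kcal/mol too high. Counted from the start, the final form is 12.3 kcal/mol lower, which leaves a barrier of 20.6 kcal/mol for the way back. On end minus start the forecaster named -13.0 kcal/mol, which is 0.7 kcal/mol too low.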